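How high is the barrier of this step, and what exactly does "the barrier" mean for it?

Good question, and we start from the drawing: `Clc1ccc([C@@H:2]([CH:5]=[CH2:4])[S:3][C:9]#[N:6])cc1>>Clc1ccc(/[CH:2]=[CH:5]/[CH2:4][N:6]=[C:9]=[S:3])cc1`. C2 carries the para-chlorophenyl ring, the alkene carbon C5 and the sulfur S3. S3 is joined to the cyano carbon C9, and C9 ends in the nitrogen N6. C4 is the methylene end of the alkene. Reading across the equation, N6-C4 forms and S3-C2 breaks. C2-C5 rises to a double bond, C5-C4 drops to a single bond, C9-N6 drops to a double bond, and C9-S3 rises to a double bond. At the transition state the reacting atoms form a ring of six atoms. As drawn, from left to right, this step is a [3,3]-sigmatropic rearrangement of an allylic cyanate or thiocyanate to an isocyanate or isothiocyanate.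

Before any number, look at what a forecaster made of these structures. The forecaster reasoned that the aryl ring would conjugate with the double bond developing at C2. It expected that conjugation to ease the climb. It judged that the chlorine would dampen this help only slightly. It thought the thiocyanate would be a good leaving group with a soft sulfur. The forecaster argued that the product would gain a double bond conjugated with the ring. It thought the nitrogen-bound group would be more stable than the sulfur-bound one, and it expected both effects to point downhill.

Now for the calculation. One saddle point can carry several barrier numbers, all of them correct, and the terms come first. Here the level is ωB97M-V/def2-TZVP//B3LYP-D3(BJ)/def2-SVP in the gas phase, energies are told in electronic energy and a barrier is measured from the reactant at its lowest located minimum, save where something else is named. The climb to the saddle point comes out as a barrier of 22.5 kcal/mol above the reactant at its lowest located minimum, in electronic energy at ωB97M-V/def2-TZVP//B3LYP-D3(BJ)/def2-SVP in the gas phase. As for that height, the blind forecast of 24.0 kcal/mol for the barrier in electronic energy above the reactant at its lowest located minimum at ωB97M-V/def2-TZVP//B3LYP-D3(BJ)/def2-SVP in the gas phase turned out 1.5 kcal/mol too high, which counts as a hit.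

Where does the count start? The minimum at the reactant end of the path is a starting point of its own, and from there the calculation gives a barrier of 22.5 kcal/mol above the minimum at the reactant end of the path, in electronic energy at ωB97M-V/def2-TZVP//B3LYP-D3(BJ)/def2-SVP in the gas phase.

What happens when the geometries stay and the level changes? With the saddle point and the minima on both sides kept as optimised at B3LYP-D3(BJ)/def2-SVP, the barrier in electronic energy above the reactant at its lowest located minimum in the gas phase comes to 11.8 kcal/mol at B3LYP-D3(BJ)/def2-SVP, 11.0 kcal/mol at B3LYP-D3(BJ)/6-31G(d), 15.5 kcal/mol at PBE0-D3(BJ)/def2-SVP, 20.3 kcal/mol at ωB97X-D/def2-SVP and 22.5 kcal/mol at ωB97M-V/def2-TZVP. Each shift can be read against the level that made the geometries. From B3LYP-D3(BJ)/def2-SVP to B3LYP-D3(BJ)/6-31G(d)//B3LYP-D3(BJ)/def2-SVP the barrier, counted from the reactant at its lowest located minimum, moves by 0.8 kcal/mol: the two values count as about the same; both barriers are in electronic energy in the gas phase. Next, from B3LYP-D3(BJ)/def2-SVP to PBE0-D3(BJ)/def2-SVP//B3LYP-D3(BJ)/def2-SVP the barrier, counted from the reactant at its lowest located minimum, rises by 3.7 kcal/mol; both barriers are in electronic energy in the gas phase. And last, from B3LYP-D3(BJ)/def2-SVP to ωB97X-D/def2-SVP//B3LYP-D3(BJ)/def2-SVP the barrier, counted from the reactant at its lowest located minimum, rises by 8.5 kcal/mol; both barriers are in electronic energy in the gas phase.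

Finally, where does the step lead? The path ends at a reaction energy that comes to -7.1 kcal/mol between the minima at the two ends of the path, in electronic energy at ωB97M-V/def2-TZVP//B3LYP-D3(BJ)/def2-SVP in the gas phase. It also carries a reaction energy that comes to -16.3 kcal/mol between the minima at the two ends of the path, in electronic energy at B3LYP-D3(BJ)/def2-SVP in the gas phase. The step has a reaction energy that comes to -7.7 kcal/mol between the reactant and the product, each at its lowest located minimum, in electronic energy at ωB97M-V/def2-TZVP//B3LYP-D3(BJ)/def2-SVP in the gas phase. The blind forecast of -8.0 kcal/mol for the reaction energy in electronic energy between the reactant and the product, each at its lowest located minimum at ωB97M-V/def2-TZVP//B3LYP-D3(BJ)/def2-SVP in the gas phase turned out 0.3 kcal/mol too low, which counts as a hit.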